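What sits at the reacting atoms can be read directly from the drawing of the step, `[CH3:3][CH3:9].[H]/N=C/[CH:5]=[N:7]\[H]>>[CH2:3]=[CH2:9].[H]/N=C/[CH2:5][NH2:7]`: on one side C3 and C9 carry hydrogens alone besides each other, and on the other side C5 carries one hydrogen and an imine carbon, while N7 carries one hydrogen. Sorted by what happens to the bonds, this step stands with steps that start from two molecules, from a public data set, recomputed alike, in which likewise a carbon-hydrogen bond forms, a hydrogen-nitrogen bond forms, two carbon-hydrogen bonds break, a carbon-carbon single bond becomes a double bond and a carbon-nitrogen double bond becomes a single bond. The class takes in which changing bonds share an atom and leaves out all else in a structure; in size the members go up to 9 non-hydrogen atoms.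

One molecule is ethane, in which C3 bears H3 and C9 bears H9. The other is the diimine of glyoxal, a chain of two carbons with a nitrogen at each end, each of the four heavy atoms carrying one hydrogen; C5 and N7 make up one of its two carbon-nitrogen double bonds. Two hydrogens on neighbouring carbons of ethane are taken up by the two ends of that one double bond. The C9-H9 bond breaks and the H9-C5 bond forms; the C3-H3 bond breaks and the H3-N7 bond forms. C9-C3 rises to a double bond, and C5-N7 drops to a single bond. At the saddle point the reacting atoms form a ring of six atoms. The products are ethene, with C3 and C9 bearing two hydrogens each, and an amino imine in which C5 and N7 each bear two hydrogens.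

The geometries come from B3LYP-D3(BJ)/def2-SVP; the barriers, electronic energies in the gas phase, count from the separated molecules. From B3LYP-D3(BJ)/def2-SVP to ωB97M-V/def2-TZVP this step's barrier goes from 37.4 kcal/mol to 47.6 kcal/mol: by +10.2 kcal/mol. Over 54 steps of the class, computed alike, that change has a median of +9.5 kcal/mol; its middle eight tenths run from +8.4 kcal/mol to +11.5 kcal/mol: this step lies inside that span. Take the barrier at B3LYP-D3(BJ)/def2-SVP of a next step computed alike and add the median of its class; the barrier at ωB97M-V/def2-TZVP should lie within 2.0 kcal/mol of that: of the steps counted, eight of ten or more bear that out. Left as it stands, this step's 37.4 kcal/mol at B3LYP-D3(BJ)/def2-SVP lies 10.2 kcal/mol from its barrier at ωB97M-V/def2-TZVP; the sum with the median, 46.9 kcal/mol, is 0.7 kcal/mol off, within the allowance. This step is itself among the 54 steps counted.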